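Which way round does this small charged chain add across the alkyne, and what does the calculation say about each way?

Start with the two molecules as drawn, and look at what sits on the atoms that will react. One partner is `[CH:2]#[N+:3][CH2-:9]`. Its chain runs through C2, N3 and C9: C2 is a terminal carbon with one hydrogen, N3 carries a formal positive charge, and C9 is a methylene end with a formal negative charge. The other partner is `COC(=O)c1ccc([C:8]#[C:6]C)cc1`. The two carbons of its triple bond are C8 and C6. C8 bears the aryl ring, which has the ester group in the para position, while C6 bears the methyl group.

The two ends of the chain can meet the two alkyne carbons in two ways. Path 2 is drawn as `[CH:2]#[N+:3][CH2-:9].COC(=O)c1ccc([C:8]#[C:6]C)cc1>>COC(=O)c1ccc([C:8]2=[C:6](C)[CH2:9][N:3]=[CH:2]2)cc1`. Here C2-C8 and C9-C6 are the new bonds. Path 1 is drawn as `[CH:2]#[N+:3][CH2-:9].COC(=O)c1ccc([C:8]#[C:6]C)cc1>>COC(=O)c1ccc([C:8]2=[C:6](C)[CH:2]=[N:3][CH2:9]2)cc1`. Here C2-C6 and C9-C8 are the new bonds. Each product holds a five-membered ring. In both products C8-C6 and C2-N3 are drawn as double bonds and N3-C9 as a single bond.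

From these structures alone, a forecaster reasoned that C9 would be the nucleophilic end and that C2 would be the poor nucleophile, a premise that is probably mistaken, since in a simple nitrile ylide like this one the nucleophilic end is usually the nitrile carbon, C2. The forecaster thought that the ring and its ester group would stabilise negative charge placed at C8. It expected the empty orbital of the alkyne to have its larger coefficient on C6. The forecaster reasoned that nothing would stabilise negative character left on the methyl-bearing C6. The forecaster judged that electronics would favour joining C9 to C6. The forecaster expected that path 2 would have the lower barrier and that the gap would be clear.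

Unless something else is named, an energy here is an electronic energy at ωB97M-V/def2-TZVP on geometries from B3LYP-D3(BJ)/def2-SVP in the gas phase, and a barrier is counted from the separated molecules. The blind forecast that path 2 would have the lower barrier does not hold: the barrier in electronic energy above the separated molecules at ωB97M-V/def2-TZVP//B3LYP-D3(BJ)/def2-SVP in the gas phase on path 2, 11.2 kcal/mol, is higher than that on path 1, 9.9 kcal/mol. On the size of the gap, the blind forecast of 2.5 kcal/mol for the gap by which path 2 would lie below the other, both barriers taken in electronic energy above the separated molecules at ωB97M-V/def2-TZVP//B3LYP-D3(BJ)/def2-SVP in the gas phase, came out 3.8 kcal/mol too large.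

Now to the geometry of each saddle point, beginning with path 2. The charges are IAO charges and the bond orders are of Wiberg's kind, in the IAO basis, at B3LYP-D3(BJ)/def2-SVP. C9-C6 at the transition state of path 2, 2.37 Å, is shorter than C2-C8, 2.52 Å. The other path has its own pair of distances. C9-C8 at the transition state of path 1, 2.57 Å, is longer than C2-C6, 2.31 Å. The transition state is early in both paths.

Set the two barriers side by side. The barrier in electronic energy above the separated molecules at ωB97M-V/def2-TZVP//B3LYP-D3(BJ)/def2-SVP in the gas phase of path 1 lies 1.3 kcal/mol below that of path 2. Path 1 is favoured over path 2, of the paths computed.

The two products come next. The reaction energy in electronic energy between the separate, relaxed molecules of the two sides at ωB97M-V/def2-TZVP//B3LYP-D3(BJ)/def2-SVP in the gas phase on path 2, -93.2 kcal/mol, and that on path 1, -93.0 kcal/mol, are about the same.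

Then the charges on the reacting carbons, taken one atom at a time. The charge on C2 at the transition state of path 2, -0.10 e, and that at the transition state of path 1, -0.11 e, are about the same. At the aryl-bearing carbon, path 2 shows a charge of -0.07 e on C8 at the transition state of path 2, and path 1 shows a charge of -0.11 e on C8 at the transition state of path 1. At the methyl-bearing carbon, path 2 shows a charge of -0.06 e on C6 at the transition state of path 2, and path 1 shows a charge of -0.02 e on C6 at the transition state of path 1.

There is a second pair of barriers to read: the barrier in electronic energy above the separated molecules at B3LYP-D3(BJ)/def2-SVP in the gas phase on path 2, 8.9 kcal/mol, is higher than that on path 1, 7.0 kcal/mol.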